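`Cl[C:8]1=[CH:6][CH:7]=[CH:5]C1.CNC(=O)[CH:2]=[CH2:4]>>CNC(=O)[C@@H:2]1[C@:8]2(Cl)C[C@@H:5]([CH:7]=[CH:6]2)[CH2:4]1`

`Cl[C:8]1=[CH:6][CH:7]=[CH:5]C1.O=C[CH:2]=[CH2:4]>>O=C[C@@H:2]1[C@:8]2(Cl)C[C@@H:5]([CH:7]=[CH:6]2)[CH2:4]1`

As drawn, from left to right, either reaction is a Diels-Alder reaction.

One group separates the two structures: the methylcarbamoyl member bears a methylcarbamoyl group on C2, and the formyl member bears a formyl group on the same atom. C2 is itself a reacting atom, one that acquires a new bond, and the changed group stands directly on it. In the methylcarbamoyl group, the carbon attached to C2 carries a doubly bonded oxygen and a nitrogen with one methyl; in the formyl group, that carbon carries a doubly bonded oxygen and a hydrogen. The diene is the same in both members: a five-membered carbon ring with C8-C6 and C7-C5 drawn double, joined through C6-C7, with an unlabelled methylene linking C5 and C8 and a chlorine on C8. Each dienophile has its double bond between C2 and the methylene end C4. In both reactions C8-C2 forms and C5-C4 forms. C8-C6, C7-C5 and C2-C4 each drop to a single bond, C6-C7 rises to a double bond, and no bond breaks. Each product is a bridged bicycle: a six-membered ring through C8, C2, C4, C5, C7 and C6, spanned by the methylene between C8 and C5. The chlorine remains on the bridgehead C8, and the changed group remains on C2, next to it.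

The kind of energy and the medium stay the same throughout: electronic energy, in the gas phase; no structure is optimised anew for either level: the geometries are those of B3LYP-D3(BJ)/def2-SVP; gaps of 1.0 kcal/mol or less are left uncalled; either member's barrier starts from the separated molecules. Each member's transition state is the exo one; the endo paths are not compared here.

The methylcarbamoyl member's barrier stands at 12.2 kcal/mol and the formyl member's at 13.0 kcal/mol at M06-2X/def2-TZVP; with 0.8 kcal/mol between the two, the barriers are too close to call.

At ωB97M-V/def2-TZVP, the methylcarbamoyl member has a barrier of 12.6 kcal/mol and the formyl member one of 13.8 kcal/mol: the two lie 1.2 kcal/mol apart, and the methylcarbamoyl member has the lower barrier.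

The barriers move by +0.4 kcal/mol for the methylcarbamoyl member and by +0.8 kcal/mol for the formyl member between M06-2X/def2-TZVP and ωB97M-V/def2-TZVP; with its sign, as the formyl member's barrier less the methylcarbamoyl member's, the gap reads +0.8 kcal/mol and then +1.2 kcal/mol: a move of 0.4 kcal/mol.

With 3,577 pairs of 3,821 reactions of this class counted, the median size of a barrier's move is 0.8 kcal/mol, that of a gap's move 0.2 kcal/mol; 0.3 kcal/mol or less holds for eight of ten gaps; where the gap is called at M06-2X/def2-TZVP, in 1,957 pairs, the order holds at ωB97M-V/def2-TZVP in 1,832, turns in none and is too close to call in 125; this pair is one of those counted.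

If a further pair of this class is in question, carry the gap over from M06-2X/def2-TZVP to ωB97M-V/def2-TZVP unchanged and allow 0.3 kcal/mol, which covers eight cases of ten; a barrier by itself moves by 0.8 kcal/mol in the median, at least twice as far as a gap (0.2 kcal/mol); the 0.3 kcal/mol comes from the spread of the gaps' moves and holds nothing of the error of either level.

Worked on this pair: a move of 0.4 kcal/mol, beyond the 0.3 kcal/mol that eight of ten keep; and an order that cannot be called at M06-2X/def2-TZVP is called at ωB97M-V/def2-TZVP: the lower barrier is the methylcarbamoyl member's.

How often such an estimate holds was counted on some computed cases of the class; for further cases it may hold less often.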